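Read the groups at the reacting atoms straight off the drawing, `COC[C:6]1=[CH:3][CH2:1][N:5]=[N:9][C@H:2]1C>>COC/[C:6]([CH:3]=[CH2:1])=[CH:2]\C.[N:5]#[N:9]`: C2 carries a methyl group and one hydrogen, C1 two hydrogens, and C6, next to C2, a methoxymethyl group. As drawn, from left to right, this step is a retro-Diels-Alder loss of dinitrogen from a 3,6-dihydropyridazine to a diene.

What do you have on each side? On the left stands one molecule, `COCC1=CCN=N[C@H]1C`, a six-membered ring with two adjacent nitrogen atoms joined by a double bond, and with one carbon-carbon double bond. On the right stand two molecules: the open-chain diene `C=C/C(=C/C)COC` and dinitrogen, `N#N`.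

Which bonds are gone? C1-N5 breaks and C2-N9 breaks, and the ring is open. What is new on the product side? You find no pair of atoms bonded there that was unbonded on the left; what is new is bond order. C1-C3 rises to a double bond, C6-C2 rises to a double bond, and C3-C6 drops to a single bond. N9-N5 rises to a triple bond.

What about the reacting atoms themselves? On the right, C1 is the methylene end of the diene. C2 is a stereocentre on the left, and that stereocentre is gone on the right.

One set of geometries, optimised at B3LYP-D3(BJ)/def2-SVP, serves both levels; by reaction energy is meant the difference between the separate, relaxed molecules of the two sides; the comparison is of electronic energies in the gas phase. At M06-2X/def2-TZVP this step's reaction energy is -36.1 kcal/mol; at ωB97M-V/def2-TZVP it is -34.8 kcal/mol; the shift is +1.3 kcal/mol. Within the class, over 345 counted steps, the shift has its median at +1.1 kcal/mol; +0.6 kcal/mol to +1.8 kcal/mol holds eight of ten; this step is among those counted and lies inside that span. For a further step in this class, add 1.1 kcal/mol to the value at M06-2X/def2-TZVP, and the result estimates that step's reaction energy at ωB97M-V/def2-TZVP, with a margin of 0.7 kcal/mol, that span's farthest reach from its median; it is the shift's spread that the margin measures: how near either level comes to the true value is another matter. On this step: -36.1 kcal/mol plus 1.1 kcal/mol gives -35.0 kcal/mol; the value computed at ωB97M-V/def2-TZVP is -34.8 kcal/mol, 0.2 kcal/mol away, inside the margin.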